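How high is the barrier when the fluorophenyl ring swings past the fused ring system in this molecule? `c1c[cH:8][c:4](-[c:2]2[n:6]oc3c(c(c(c([c:1]32)[Cl:9])Cl)OCC(=O)O)Cl)[c:7](c1)[F:3]` The moving part is the bond C2-C4, which joins a carbon of the five-membered ring to the fluorophenyl ring. That five-membered ring holds an oxygen bonded to N6 and shares an edge with a six-membered ring carrying chlorines and an oxygen-linked acetic acid chain. Cl9 sits on the carbon bonded to C1, and another chlorine sits on the next carbon along. The motion is the passage of two joined aromatic rings through a common plane. Next to the axis, N6 is bare, C1 belongs to a fused ring, C8 bears a hydrogen and C7 bears a fluorine. The energies and structures come from a neural network potential named OrbMol v2. At the top of the barrier C1 faces C8 and N6 faces C7. Only this passage was computed, not the one that brings C1 past C7.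

The forecaster began with the flat form under study, where H8 on C8 pointed at Cl9 and F3 lay beside N6, and judged it the gentler of the flat arrangements, as the fluorine stayed away from the chlorine. The strain still looked real, for the hydrogen pressed into a large chlorine that its chlorine neighbour buttressed and kept from bending away. Some relief seemed available, as the outer bonds of the five-membered ring splayed apart and left more room than a naphthalene-like bay, and the angles at C2 and C4 could open. On the other edge the forecaster saw little steric trouble, only some repulsion between the lone pairs of fluorine and nitrogen. Conjugation regained in the flat form seemed to repay only a small part of the cost, given the electron-poor ring system. The forecaster therefore pictured a strongly twisted minimum, short of perpendicular as some conjugation was worth keeping, and a barrier well above that of a plain biaryl yet far below that of a locked one.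

Now the calculation, geometry first. The angle between the two ring planes goes from about 60° in the starting form to 2° at the top of the barrier and to about 60° in the final form. The forecast of 57° for the twist at the start was about 3° too narrow. Where C1 passes C8, Cl9···H8 closes to 2.25 Å at the top of the barrier. On the edge where N6 faces C7, the closest contact at the top of the barrier is N6···F3 at 2.52 Å. The angle C1-C2-C4 moves from 130° through 135° at the top of the barrier to 130°. C2-C4 runs from 1.47 Å in the starting form to 1.49 Å at the top of the barrier and to 1.48 Å in the final form. The torsion C1-C2-C4-C7 is 178° at the top of the barrier.

On to the energies. Barriers start from the starting form, as gas-phase electronic energy. The computation finds a barrier of 11.4 kcal/mol. One starting conformer stands behind the barrier. The guess for the barrier, 6.5 kcal/mol, was 4.9 kcal/mol too low. The end minus the start comes to 0.2 kcal/mol, and the two count as level. The potential stands in for ωB97M-V with def2-TZVPD.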